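Let's start with the ring of `CO[C:8]1=[CH:1][C@@H:2](C)[O:6][C:5](=O)[CH2:9]1` and read the groups off it. C8 carries a methoxy group and is double-bonded to C1, which holds one hydrogen. C2, next along, carries a methyl group and one hydrogen, and it is a stereocentre. O6 joins C2 to C5, and C5 is a carbonyl carbon, so an ester linkage is closed into the ring. C9 is a methylene group between the carbonyl carbon C5 and the methoxy-bearing C8. Count the ring members and you get six: five carbons and one oxygen.

What becomes of this ring? Here is the reaction as drawn: `CO[C:8]1=[CH:1][C@@H:2](C)[O:6][C:5](=O)[CH2:9]1>>CO[C:8](/[CH:1]=[CH:2]/C)=[CH2:9].O=[C:5]=[O:6]`. What leaves? C5 with its carbonyl oxygen and O6, as `O=C=O`. What stays is the open chain `[CH2:9]=[C:8](/[CH:1]=[CH:2]/C)OC`, a diene with the methoxy group still on C8 and the methyl group still on C2.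

Which bonds have to change? C9-C5 breaks and C2-O6 breaks: these are the two ring bonds that tie the ester part to the rest. The drawing shows no new bond between atoms that were apart. Everything else is bond order: O6-C5 rises to a double bond, C9-C8 rises to a double bond, C1-C2 rises to a double bond, and C8-C1 drops to a single bond. Where has the ring's double bond gone? The one between C8 and C1 gives way to two, one on each side of it. Look at the hydrogens too: C9 stays a methylene end, and C1 and C2 keep one hydrogen each, so no hydrogen moves. C2 is a stereocentre no longer in the diene, where the C1-C2 double bond is drawn trans.

The calculation treats all this as a single step over a single saddle point. How high is it?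

Each number in a solvent rests on single points at the gas-phase geometries, in electronic energy at B3LYP-D3(BJ)/def2-SVP, and is set against the gas phase; the barrier is counted from the minimum at the reactant end of the path; up to 0.5 kcal/mol counts as about the same. For this step the calculation gives a barrier of 24.7 kcal/mol in the gas phase. The conductor-like model lowers the barrier by 4.6 kcal/mol in acetonitrile and lowers it by 2.4 kcal/mol in toluene. SMD lowers the barrier by 3.5 kcal/mol in acetonitrile and lowers it by 1.5 kcal/mol in toluene. Between the conductor-like model and SMD the barrier differs most for acetonitrile: by 1.1 kcal/mol, SMD's being the higher. By charge is meant the IAO charge. The labelled atoms are C8, C1, C2, O6, C5 and C9, the ring atoms as drawn: C9-C5 breaks, C2-O6 breaks, C9-C8 rises to a double bond, C1-C2 rises to a double bond, O6-C5 rises to a double bond and C8-C1 drops to a single bond. The labelled atoms bear 0.23 e more charge, whatever its sign, at the transition state than at the reactant end of the path. Take 100 steps computed alike whose labelled atoms bear over 0.10 e more charge, signs aside, at the transition state: acetonitrile in the conductor-like model lowers the barrier in 64 of them, leaves it about the same in 20 and raises it in 16; this step is among the 64 with the lower barrier; in SMD acetonitrile lowers this step's barrier.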